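`CC[C:8]#[N+:3][CH2-:6].CCN(C)[C:4]#[N:2]>>CCN(C)[C:4]1=[N:2][CH2:6][N:3]=[C:8]1CC`

`[CH:8]#[N+:3][CH2-:6].CCN(C)[C:4]#[N:2]>>CCN(C)[C:4]1=[N:2][CH2:6][N:3]=[CH:8]1`

The two reactions shown share their class: either one, taken from left to right as drawn, is a 1,3-dipolar cycloaddition of a nitrile ylide to a cyano group.

Both reactions share one left-hand molecule, the cyano compound in which C4 carries a nitrogen bearing an ethyl and a methyl group and is triply bonded to N2. The other left-hand molecule in each reaction is a nitrile ylide: a chain of three atoms in which C8 is triply bonded to N3, N3 has a positive formal charge, and the methylene end C6, attached to N3, has a negative formal charge. The right-hand side of each reaction is one neutral molecule with a five-membered ring. Its ring atoms run C4, N2, C6, N3, C8 and back to C4. Two bonds are new on the right-hand side, in both reactions: C8-C4 forms between the ylide carbon and the cyano carbon, and C6-N2 forms between the methylene end and the cyano nitrogen. C4-N2, a triple bond on the left-hand side, is a double bond on the right-hand side, and the triple bond between C8 and N3 appears there as a double bond too. The formal charges on N3 and C6 are gone. One group differs between the two reactions. In the ethyl member an ethyl group sits on C8, and in the hydrogen member a hydrogen atom sits there. C8 is itself an atom whose bonds change, and on the right-hand side the group sits on this ring carbon, joined to C4 and doubly bonded to N3.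

The same structures, those optimised in the gas phase, are used in both media; which member has the lower, that is the more negative, reaction energy is said only for differences above 1.0 kcal/mol; both reaction energies are defined alike: the difference between the separate, relaxed molecules of the two sides, with the left-hand side subtracted; the reaction energies compared are electronic ones, from the single level B3LYP-D3(BJ)/def2-SVP. The reaction energies in the gas phase are -69.0 kcal/mol (the ethyl member) and -70.0 kcal/mol (the hydrogen member), 1.0 kcal/mol from each other: no lower member is named. The ethyl member's reaction energy in a conductor-like polarizable continuum model of toluene amounts to -66.9 kcal/mol, the hydrogen member's to -68.0 kcal/mol: the hydrogen member is lower in reaction energy by 1.1 kcal/mol. The difference, the hydrogen member's reaction energy less the ethyl member's, is what a formal exchange would cost or give: the hydrogen member's reaction forwards together with the ethyl member's backwards. The step from the gas phase to the conductor-like model of toluene changes the reaction energy of the ethyl member by +2.1 kcal/mol and that of the hydrogen member by +2.0 kcal/mol; the difference was -1.0 kcal/mol and becomes -1.1 kcal/mol: a change of 0.1 kcal/mol. From 30 reactions of this class 38 pairs were formed and counted: the median shift of a reaction energy is 1.2 kcal/mol in size, the median change of a difference 0.2 kcal/mol; eight in ten differences change by 1.0 kcal/mol or less; ranking is possible in the gas phase for 27 pairs: in the conductor-like model of toluene the ranking comes out the same in 24, opposite in none, too close to call in 3; this pair was itself counted. In the case of one more pair from this class, the difference in the gas phase is kept as the estimate in the conductor-like model of toluene, with 1.0 kcal/mol either way covering eight cases out of ten; of the 27 ranked pairs the ranking survives in 24; single reaction energies are shifted at least twice as much, 1.2 kcal/mol against 0.2 kcal/mol in the median; the counts compare one setting with the other and give no verdict on the continuum model. In this pair the difference changes by 0.1 kcal/mol, within the rule's 1.0 kcal/mol; and a ranking is possible in the conductor-like model of toluene (the hydrogen member lower) but not in the gas phase.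

How often such an estimate holds was counted on some computed cases of the class; for further cases it may hold less often.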